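Let me read the two molecules before anything else. One partner is `[CH:8]#[N+:5][NH-:6]`. It is a chain of three heavy atoms. C8 is a terminal carbon with one hydrogen. N5 sits in the middle and carries the formal positive charge. N6 is the other end, bears one hydrogen and carries the formal negative charge. The other partner is `C[C:3]#[C:7]c1ccccc1`. It is an alkyne. C3 holds a methyl group. C7 holds a phenyl ring. The two alkyne carbons differ only in what hangs on them.

Now the product, `C[c:3]1[nH:6][n:5][cH:8][c:7]1-c1ccccc1`. It is a ring of five atoms as drawn, with the methyl group still on C3 and the phenyl ring still on C7. I trace the ring: C3, N6, N5, C8, C7, back to C3. Two links in that ring are absent in the reactants. C8-C7 forms. N6-C3 forms. The carbon end of the chain goes to the phenyl-bearing carbon, and the nitrogen end goes to the methyl-bearing carbon. The triple bond C8-N5 and the triple bond C7-C3 are each drawn with reduced multiplicity in the product. The hydrogen on N6 stays on N6.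

At the saddle point the reacting atoms form a ring of five atoms. That much I can read from the connectivity.

What is open? Where on the path does the transition state lie? How long are the two new bonds there? Do C8-C7 and N6-C3 change together or one after the other? How high is the barrier? Is there any stop on the way?

I need conventions before I use any number. For bonding, the bond orders are of Wiberg's kind, in the IAO basis and the charges are IAO charges. For energies, barriers are counted from the complex of the two partners; unless something else is named they are given in electronic energy, in the gas phase, at B3LYP-D3(BJ)/def2-SVP.

I start at the reactant end and look at the two gaps between the partners. There, at 1% of the stretch of the path in which the bonds change the electronic energy at B3LYP-D3(BJ)/def2-SVP in the gas phase is 11.7 kcal/mol above the complex of the two partners, with C8-C7 at 2.58 Å (bond order 0.07), N6-C3 at 2.63 Å (0.06).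

Next I look for the top of the path. In the calculation, the transition state comes at 21% of the stretch of the path in which the bonds change. Judged by how far the bond changes have come, the transition state is early.

Now the two new bonds at that top. How do they stand against each other? The computed bond orders say that at the transition state, C8-C7 and N6-C3 are about equally far along.

I step just past the top and look at the same two distances again. Here at 25% of the stretch of the path in which the bonds change the electronic energy at B3LYP-D3(BJ)/def2-SVP in the gas phase is 14.9 kcal/mol above the complex of the two partners, with C8-C7 at 2.25 Å (bond order 0.27), N6-C3 at 2.40 Å (0.22).

I want one further mark for each bond on the way to the product. For the carbon-carbon link, C8-C7 is half changed at 47% of the stretch of the path in which the bonds change. For the nitrogen-carbon link, N6-C3 is half changed at 55% of that stretch.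

Is there a resting place between the partners and the ring? The path runs in one stage.

That leaves the height. The optimised saddle point gives a 15.0 kcal/mol barrier in electronic energy above the complex of the two partners at B3LYP-D3(BJ)/def2-SVP in the gas phase. On the same geometry, the second method yields a 15.8 kcal/mol barrier in electronic energy above the complex of the two partners at ωB97M-V/def2-TZVP//B3LYP-D3(BJ)/def2-SVP in the gas phase.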